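In `C[C:9](C)([OH:6])[C:5](C)(C)[C:7](=O)O` two fully substituted carbons stand side by side. C9 bears two methyl groups and the hydroxyl oxygen O6; its neighbour C5 bears two methyl groups and the carboxyl carbon C7. The products are the tetramethyl-substituted alkene `C[C:9](C)=[C:5](C)C` and `O=[C:7](O)[OH:6]`, in which O6 is attached to C7. Read off the drawn structures, the hydroxyl group passes from C9 to the carboxyl carbon: C7-O6 forms, C5-C7 breaks, C9-O6 breaks, and C9-C5 rises to a double bond. At the saddle point the reacting atoms C9, O6, C7 and C5 form a ring of four atoms.

The saddle point and the minima on both sides of it were optimised at B3LYP-D3(BJ)/def2-SVP in the gas phase; every other level treated below is a single point on those geometries. Two questions are open for this case. How high is the barrier of such a four-atom exchange? And by how much does the answer differ from one level to another? A convention is needed before any value: energies are given in electronic energy at B3LYP-D3(BJ)/def2-SVP in the gas phase, unless something else is named, and a barrier is counted from the minimum at the reactant end of the path.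

At the geometry's own level the path shows a barrier of 62.4 kcal/mol in electronic energy above the minimum at the reactant end of the path at B3LYP-D3(BJ)/def2-SVP in the gas phase. With the dispersion term left out, the same structures yield a barrier of 62.0 kcal/mol in electronic energy above the minimum at the reactant end of the path at B3LYP/def2-SVP//B3LYP-D3(BJ)/def2-SVP in the gas phase. Next in the series stands a barrier of 67.4 kcal/mol in electronic energy above the minimum at the reactant end of the path at M06-2X/def2-TZVP//B3LYP-D3(BJ)/def2-SVP in the gas phase. The remaining level returns a barrier of 64.9 kcal/mol in electronic energy above the minimum at the reactant end of the path at ωB97M-V/def2-TZVP//B3LYP-D3(BJ)/def2-SVP in the gas phase.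

The reaction energies are taken in the same order. The calculation finds a reaction energy in electronic energy between the minima at the two ends of the path at B3LYP-D3(BJ)/def2-SVP in the gas phase that comes to 7.8 kcal/mol. The dispersion-free single points have a reaction energy in electronic energy between the minima at the two ends of the path at B3LYP/def2-SVP//B3LYP-D3(BJ)/def2-SVP in the gas phase that comes to 5.3 kcal/mol. Then comes a reaction energy in electronic energy between the minima at the two ends of the path at M06-2X/def2-TZVP//B3LYP-D3(BJ)/def2-SVP in the gas phase that comes to 10.1 kcal/mol, and after it a reaction energy in electronic energy between the minima at the two ends of the path at ωB97M-V/def2-TZVP//B3LYP-D3(BJ)/def2-SVP in the gas phase that comes to 11.0 kcal/mol.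

What remains are the shifts of the barrier against the level of the geometries, for this one saddle point alone. As for the dispersion correction, at B3LYP-D3(BJ)/def2-SVP, in electronic energy, the D3(BJ) dispersion term moves the barrier, counted from the minimum at the reactant end of the path, by 0.4 kcal/mol, which counts as about the same. Set against B3LYP-D3(BJ)/def2-SVP, M06-2X/def2-TZVP//B3LYP-D3(BJ)/def2-SVP raises the barrier, counted from the minimum at the reactant end of the path, by 5.0 kcal/mol, both in electronic energy in the gas phase. Set against B3LYP-D3(BJ)/def2-SVP, ωB97M-V/def2-TZVP//B3LYP-D3(BJ)/def2-SVP raises the barrier, counted from the minimum at the reactant end of the path, by 2.5 kcal/mol, both in electronic energy in the gas phase.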